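Start with the two partners as drawn. The azide `Fc1cccc([N:2]=[N+:4]=[N-:6])c1` is a chain of three nitrogens: N2 carries the fluorophenyl ring, N4 stands in the middle with the formal plus charge, and N6 stands at the open end with the formal minus charge. The fluorine sits meta to N2 on the ring. The alkene `C[C:5](C)=[CH:8]CC#N` has its double bond between C5 and C8. Two methyl groups sit on C5. C8 carries one hydrogen and a methylene group that leads on to the cyano group.

In how many ways can the ends of the azide meet the double bond? There are two. One is the methyl-bearing carbon at terminal nitrogen path, `Fc1cccc([N:2]=[N+:4]=[N-:6])c1.C[C:5](C)=[CH:8]CC#N>>C[C:5]1(C)[N:6]=[N:4][N:2](c2cccc(F)c2)[C@H:8]1CC#N`, in which N2-C8 and N6-C5 form. The other is the methyl-bearing carbon at substituted nitrogen path, `Fc1cccc([N:2]=[N+:4]=[N-:6])c1.C[C:5](C)=[CH:8]CC#N>>C[C:5]1(C)[N:2](c2cccc(F)c2)[N:4]=[N:6][C@@H:8]1CC#N`, in which N2-C5 and N6-C8 form. Each path makes two new bonds, drops N2-N4 from a double to a single bond and leaves C5 and C8 joined by a single bond, and each product holds a ring of five atoms. In one product the carbon with the two methyl groups is bonded to N6, in the other to N2.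

Which pairing should the structures pick out? The forecaster reasoned that the two methyl groups would push electron density into the double bond and leave C5 the more cation-like carbon. It thought that the cyano group would stand too far off to reverse this. The forecaster expected N6 to take up electron density from C8 and N2 to pair with C5. The forecaster expected that the methyl-bearing carbon at substituted nitrogen path would have the lower barrier, and it guessed a size for the gap.

The level is ωB97M-V/def2-TZVP//B3LYP-D3(BJ)/def2-SVP in the gas phase, the energies are given in electronic energy and a barrier is counted from the separated molecules, unless something else is named. On the order of the two barriers, the blind forecast that the methyl-bearing carbon at substituted nitrogen path would have the lower barrier holds: the barrier in electronic energy above the separated molecules at ωB97M-V/def2-TZVP//B3LYP-D3(BJ)/def2-SVP in the gas phase on the methyl-bearing carbon at substituted nitrogen path, 18.2 kcal/mol, is lower than that on the methyl-bearing carbon at terminal nitrogen path, 19.9 kcal/mol. The blind forecast of 2.0 kcal/mol for the gap by which the methyl-bearing carbon at substituted nitrogen path would lie below the other, both barriers taken in electronic energy above the separated molecules at ωB97M-V/def2-TZVP//B3LYP-D3(BJ)/def2-SVP in the gas phase, came out 0.3 kcal/mol too large, which counts as a hit.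

Now the saddle points themselves. By bond order is meant the Wiberg bond order in the IAO basis, by charge the IAO charge, at B3LYP-D3(BJ)/def2-SVP. At each transition state the reacting atoms form a ring of five atoms. How far have the new bonds come there? N2-C8 stands at 32% of its change in bond order at the transition state of the methyl-bearing carbon at terminal nitrogen path, and N6-C5 stands at 38% of its change in bond order. N2-C5 stands at 31% of its change in bond order at the transition state of the methyl-bearing carbon at substituted nitrogen path, and N6-C8 stands at 40% of its change in bond order. Set against the whole path, the transition state is early in both paths.

How do the two paths stand against each other in the calculation? The methyl-bearing carbon at substituted nitrogen path is favoured over the methyl-bearing carbon at terminal nitrogen path, of the paths computed. The barrier in electronic energy above the separated molecules at ωB97M-V/def2-TZVP//B3LYP-D3(BJ)/def2-SVP in the gas phase of the methyl-bearing carbon at substituted nitrogen path lies 1.7 kcal/mol below that of the methyl-bearing carbon at terminal nitrogen path.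

What sets the two transition states apart? For the nitrogen ends of the azide, the two paths are about the same in the charge on N2 and the charge on N6, all at the transition state. The alkene carbons come next. The one path has C8 with a charge of -0.10 e at the transition state of the methyl-bearing carbon at terminal nitrogen path and C5 with a charge of 0.04 e. The other path has C5 with a charge of 0.08 e at the transition state of the methyl-bearing carbon at substituted nitrogen path and C8 with a charge of -0.15 e.

The products remain to be compared. For these two ring compounds, the reaction energy in electronic energy between the separate, relaxed molecules of the two sides at ωB97M-V/def2-TZVP//B3LYP-D3(BJ)/def2-SVP in the gas phase on the methyl-bearing carbon at substituted nitrogen path, -30.5 kcal/mol, is higher than that on the methyl-bearing carbon at terminal nitrogen path, -32.8 kcal/mol.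

One further pair of barriers comes from the method used for the geometries. The barrier in electronic energy above the separated molecules at B3LYP-D3(BJ)/def2-SVP in the gas phase on the methyl-bearing carbon at substituted nitrogen path, 11.2 kcal/mol, is lower than that on the methyl-bearing carbon at terminal nitrogen path, 13.1 kcal/mol.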